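Which bonds have to be made and broken in `C1CC1[N+:3](=[CH2:5])[O-:6].C[C:9]([N+](=O)[O-])=[CH2:4]>>C[C@:9]1([N+](=O)[O-])[CH2:5][N:3](C2CC2)[O:6][CH2:4]1`, and what sits at the reacting atoms?

As drawn, from left to right, this step is a 1,3-dipolar cycloaddition of a nitrone to an alkene.

Two bonds have to be made: C5-C9 and O6-C4. On the other side of the account, C5-N3 drops to a single bond, and C9-C4 drops to a single bond. Start with the nitrone. Its N3 carries a cyclopropyl group, a double bond to the methylene carbon C5 and a single bond to O6; the formal positive charge stands on N3 and the formal negative charge on O6. In the alkene, C4 is a methylene end, and C9 carries a methyl group and a nitro group. The methylene carbon C5 of the nitrone joins C9, the alkene carbon with the two substituents, and O6 joins the methylene end C4. In the product, five atoms make up a ring, in the order N3, O6, C4, C9, C5, and N3 carries a formal charge of zero. There C9 is a stereocentre, with the methyl group, the nitro group, C4 and C5 as its four neighbours.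

Every structure stays as optimised in the gas phase; a solvent model changes the energy alone; the level is B3LYP-D3(BJ)/def2-SVP throughout, and the kind of energy is electronic; barriers are heights above the separated molecules. For this step a barrier of 3.0 kcal/mol in the gas phase stands beside one of 4.2 kcal/mol in a conductor-like polarizable continuum model of toluene, a shift of +1.2 kcal/mol with the change of medium. With 489 steps of this class counted, eight of ten shifts lie from +0.9 kcal/mol to +2.4 kcal/mol, around a median of +1.6 kcal/mol; this step belongs to those counted and lies within that span. If a further step of this class is in question, the class's rule gives that step's barrier in the conductor-like model of toluene as the one in the gas phase plus 1.6 kcal/mol, in most cases within 0.8 kcal/mol (so far does the span reach from its median); such a margin leaves the continuum model's own error aside. Taking this step as the case, 3.0 kcal/mol plus 1.6 kcal/mol is 4.6 kcal/mol; the calculation in the conductor-like model of toluene gives 4.2 kcal/mol; the two lie 0.4 kcal/mol apart, inside the margin; had nothing been added, 1.2 kcal/mol would lie between the two.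

How often such an estimate holds was counted on some computed cases of the class; for further cases it may hold less often.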